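`Clc1ccc([N:3]=[N+:1]=[N-:6])cc1.C[C:4]([N+](=O)[O-])=[CH2:2]`

As drawn, the azide nitrogen N3 carries a phenyl ring with a chlorine para to it, and the alkene carbon C4 carries a methyl group and a nitro group: `Clc1ccc([N:3]=[N+:1]=[N-:6])cc1.C[C:4]([N+](=O)[O-])=[CH2:2]>>C[C@:4]1([N+](=O)[O-])[N:3](c2ccc(Cl)cc2)[N:1]=[N:6][CH2:2]1`. The step drawn here, read from left to right, is a 1,3-dipolar cycloaddition of an azide to an alkene.

Two molecules stand on the left. The first, `[N-:6]=[N+:1]=[N:3]c1ccc(Cl)cc1`, is an aryl azide, a chain of three nitrogens: N3 on the ring, N1 in the middle with a formal plus charge, and N6 at the free end with a formal minus charge. The second, `[CH2:2]=[C:4](C)[N+](=O)[O-]`, is a nitroalkene. Its double bond joins C4 to C2, and C2 is a methylene end with two hydrogens on it and nothing else. N6 has no substituent of its own, and the two bare ends of the partners, N6 and C2, end up bonded to each other.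

One molecule stands on the right, `C[C@@:4]1([N+](=O)[O-])[CH2:2][N:6]=[N:1][N:3]1c1ccc(Cl)cc1`, with a ring of five atoms: three nitrogens and two carbons. Two bonds form: N3-C4 forms at the substituted ends of the partners, and N6-C2 forms at the bare ends. Every atom of both starting molecules is present in the product, and the drawing shows two new ring bonds at the expense of double bonds. C4-C2 drops to a single bond, and N3-N1 drops to a single bond. In the product, the ring's one double bond lies between N1 and N6, and these two atoms carry no formal charge. C4 carries four different groups, namely the methyl group, the nitro group, N3 and C2, and the product is drawn as one of its two mirror forms.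

Both levels are run on one set of geometries, from B3LYP-D3(BJ)/def2-SVP; a reaction energy is the difference between the separate, relaxed molecules of the two sides; the energies are electronic, in the gas phase. For this step the calculation gives a reaction energy of -25.9 kcal/mol at M06-2X/def2-TZVP and of -29.7 kcal/mol at ωB97M-V/def2-TZVP: a shift of -3.8 kcal/mol. Among the 636 steps counted for this class, the same change of level shifts the reaction energy by -3.4 kcal/mol in the median, by -4.0 kcal/mol to -2.8 kcal/mol in eight of ten; this step is among those counted and lies inside that span. As to a further step of the class, the class's rule gives that step's reaction energy at ωB97M-V/def2-TZVP as the one at M06-2X/def2-TZVP less 3.4 kcal/mol; 0.6 kcal/mol is the margin, as far as that span reaches from the median; the margin is on the shift between the two levels alone, not on how accurate either level is. Worked on this step, -25.9 kcal/mol less 3.4 kcal/mol makes -29.3 kcal/mol, where ωB97M-V/def2-TZVP gives -29.7 kcal/mol; the two values lie 0.4 kcal/mol apart, inside the margin.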